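`C=CC[N+:7](=[CH2:6])[O-:1].CN(C)[C:4]#[C:5]C`

Two bonds to make in this step, C6-C4 and O1-C5, and none to break outright: `C=CC[N+:7](=[CH2:6])[O-:1].CN(C)[C:4]#[C:5]C>>C=CC[N:7]1[CH2:6][C:4](N(C)C)=[C:5](C)[O:1]1`. The step drawn here, read from left to right, is a 1,3-dipolar cycloaddition of a nitrone to an alkyne.

Structures, one at a time, for when I come back to this. In `C=CC[N+:7](=[CH2:6])[O-:1]`, N7 carries the positive charge, the allyl group and a double bond to the methylene carbon C6, and O1, bonded to N7 alone, carries the negative charge. In `CN(C)[C:4]#[C:5]C`, C4 and C5 share the triple bond; C4 bears the dimethylamino group and C5 a methyl group. C6 ends up joined to C4 and O1 ends up joined to C5, so a ring closes. The ring of `C=CC[N:7]1[CH2:6][C:4](N(C)C)=[C:5](C)[O:1]1` has five members: O1, N7, C6, C4 and C5. In the same step C6-N7 drops to a single bond, and C4-C5 is drawn double in place of triple. N7-O1 is drawn single on both sides, and the two formal charges are gone from the drawn product. The allyl group stays on N7, and its carbon-carbon double bond is drawn alike on both sides. C4 keeps the dimethylamino group and C5 keeps the methyl group.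

Convention for these notes: unless something else is named, an energy here is an electronic energy at B3LYP-D3(BJ)/def2-SVP in the gas phase, and a barrier is counted from the complex of the two partners. Also, the bond orders are of Wiberg's kind, in the IAO basis and the charges are IAO charges.

Now along the path, with an eye on C6, C4, O1 and C5. Where does the transition state lie? The transition state comes at 41% of the stretch of the path in which the bonds change. How far have the bond changes come there? Judged by how far the bond changes have come at the transition state, 30% on average (under 40% early, over 60% late), the transition state is early; the per cent of the stretch says where it lies on the way, which is another measure. What are the distances between those atoms at that point, and what is its energy? The point at 41% of the stretch of the path in which the bonds change has an electronic energy at B3LYP-D3(BJ)/def2-SVP in the gas phase of 17.5 kcal/mol above the complex of the two partners, with 2.24 Å for C6-C4 (bond order 0.31), 2.18 Å for O1-C5 (0.28).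

How high is the barrier at each of the two levels? The calculation gives a barrier of 17.5 kcal/mol above the complex of the two partners, in electronic energy at B3LYP-D3(BJ)/def2-SVP in the gas phase, with a barrier of 19.2 kcal/mol above the complex of the two partners, in electronic energy at ωB97M-V/def2-TZVP//B3LYP-D3(BJ)/def2-SVP in the gas phase beside it.

Along the path the bonds change in one stage.

Then look at C6, C4, O1 and C5 once more, where the point at 100% of the stretch of the path in which the bonds change has an electronic energy at B3LYP-D3(BJ)/def2-SVP in the gas phase of 28.9 kcal/mol below the complex of the two partners, with 1.57 Å for C6-C4 (bond order 0.95), 1.48 Å for O1-C5 (0.93).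

The path goes on beyond the point at 100% of that stretch: the energy there is still 12.2 kcal/mol above the minimum at the product end of the path. Overall the step has a -41.1 kcal/mol reaction energy between the minima at the two ends of the path, in electronic energy at B3LYP-D3(BJ)/def2-SVP in the gas phase.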